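The forecaster's first thought was that a methyl group would have to change hands between two carbons, and it expected this to be the costly part of the step. The two reactants are `C[CH:7]=[CH2:3]` and `C[C:1](O)([OH:4])[CH3:5]`, and the products are `C[C:1](O)=[O:4]` and `C[CH:7]([CH3:3])[CH3:5]`. Reading the drawn structures side by side, four single bonds change. C3-H4 forms and C7-C5 forms, while H4-O4 breaks and C5-C1 breaks. C1-O4 rises to a double bond, and C7-C3 drops to a single bond. The reacting atoms C1, O4, H4, C3, C7 and C5 make up a ring of six at the transition state.

The forecaster reasoned that a migrating methyl carbon would have to bridge its old and its new partner through poor overlap. It argued that a directional orbital on carbon could bond to both sides less well than the round orbital of a hydrogen. The forecaster thought that the plain alkene would give no help of its own. It reasoned that putting the hydrogen on the terminal carbon should build positive character on the internal one, and that this should suit the incoming methyl. The forecaster assumed that the hydroxyl group left on the central carbon would steady the positive character developing there. It judged that alkyl transfers of this kind should cost more than double hydrogen transfers, and it expected a very high barrier on these grounds.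

For the geometry the forecaster pictured the methyl carbon sitting between its two partners with both bonds strongly stretched. It expected the old bond to the methyl carbon to be substantially stretched from a normal single bond, and it expected the new one to be the longer of the two. The forecaster concluded that such stretches on both sides should mean a central transition state.

The saddle point and the energies are the RGD1 data set's: electronic energies at B3LYP-D3/TZVP in the gas phase, each side as the set optimised it, each molecule on its own. The set assigned the saddle point to this reaction with a trained classifier and reports no path followed from it at a DFT level. Bond orders (Wiberg, IAO basis) and IAO charges are ours, at B3LYP-D3(BJ)/def2-SVP on the set's geometries.

The methyl carbon is the place to look at in the optimised saddle point. The bond it gives up appears as C5-C1 measuring 2.18 Å at the transition state. For this distance, the forecast of 2.10 Å for C5-C1 was 0.08 Å too short, which counts as a hit. The bond it is to make appears as C7-C5 measuring 2.50 Å. The forecast of 2.30 Å for C7-C5 was 0.20 Å too short.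

The hydrogen sits between oxygen and carbon, with H4-O4 measuring 1.38 Å and C3-H4 measuring 1.22 Å. The bond orders give the same four bonds in another currency: the bond order of C7-C5 at the transition state, 0.36, is smaller than that of C3-H4, 0.57, and the bond order of H4-O4 at the transition state, 0.29, is smaller than that of C5-C1, 0.44. The two bonds that only change their order stand at intermediate values, C1-O4 with a bond order of 1.40 at the transition state and C7-C3 with a bond order of 1.32.

How far has each bond come in the picture at the saddle point? On the two forming bonds: C3-H4 has made 59% of its change in bond order, and C7-C5 has made 36% of its change in bond order. On the two breaking bonds: H4-O4 has made 66% of its change in bond order, and C5-C1 has made 56% of its change in bond order. At the transition state, H4-O4 is further along than C7-C5. Averaged, the four forming and breaking bonds have made 54% of their change in bond order on average at the transition state, and the calculation attaches a synchronicity of 0.89 at the transition state. As to where the saddle point stands between the two sides, the blind forecast that the transition state would be central holds: this is a central transition state.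

Now the energies. Between the reactants and the products the data set has a -24.6 kcal/mol reaction energy. The way back carries a reverse barrier above the separate products that comes to 97.7 kcal/mol. In the forward direction the calculation finds a barrier of 73.2 kcal/mol above the separate reactants. Against that figure, the blind forecast of 75.0 kcal/mol for the barrier was 1.8 kcal/mol too high, which counts as a hit. A second calculation, at the more reliable ωB97M-V/def2-TZVP//B3LYP-D3(BJ)/def2-SVP and with each molecule at its lowest located minimum, gives this step a forward barrier of 84.2 kcal/mol.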